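Two molecules stand on the left of `Fc1c(F)c(F)c([C:2]#[CH:7])c(F)c1F.C1CO[BH:1]O1>>Fc1c(F)c(F)c(/[CH:2]=[CH:7]/[B:1]2OCCO2)c(F)c1F`. In the alkyne, C2 carries a benzene ring with fluorine on all five remaining positions, and C7 at the end of the chain carries a hydrogen atom. In the borane, B1 is a member of a five-membered ring, bonded to two oxygen atoms that are linked through a two-carbon bridge, and it carries H1. On the right, B1 stands on C7 and the former H1 stands on C2, the carbon that bears the fluorinated ring. The C7-B1 bond forms, the C2-H1 bond forms and the B1-H1 bond breaks. C7-C2 is drawn triple on the left and double on the right. The fluorinated ring, the oxygen atoms and the two-carbon bridge keep all their drawn bonds.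

The step drawn here, read from left to right, is a hydroboration of an alkyne by a free monomeric borane, boron and hydrogen adding to one side over four centres.

The structures leave two matters open. How high is the saddle point of this step, and how far does that figure differ from one level of theory to another? The saddle point and the minima on both sides were optimised at B3LYP-D3(BJ)/def2-SVP, and each further level named here is a single point on those geometries. Unless the sentence names something else, read every energy as electronic energy at B3LYP-D3(BJ)/def2-SVP in the gas phase and every barrier as measured from the separated molecules. The step itself faces a barrier of 36.2 kcal/mol above the separated molecules, in electronic energy at B3LYP-D3(BJ)/def2-SVP in the gas phase. Across the two sides of the equation stands a reaction energy that comes to -55.8 kcal/mol between the separate, relaxed molecules of the two sides, in electronic energy at B3LYP-D3(BJ)/def2-SVP in the gas phase.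

What do these figures become with another basis set, the geometries staying as they are? One single point returns a barrier of 41.5 kcal/mol above the separated molecules, in electronic energy at B3LYP-D3(BJ)/def2-TZVP//B3LYP-D3(BJ)/def2-SVP in the gas phase. For the two sides it returns a reaction energy that comes to -50.7 kcal/mol between the separate, relaxed molecules of the two sides, in electronic energy at B3LYP-D3(BJ)/def2-TZVP//B3LYP-D3(BJ)/def2-SVP in the gas phase. Against the geometry's own level, going from B3LYP-D3(BJ)/def2-SVP to B3LYP-D3(BJ)/def2-TZVP//B3LYP-D3(BJ)/def2-SVP, in electronic energy in the gas phase, raises the barrier, counted from the separated molecules, by 5.3 kcal/mol.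

And what of a level that differs in both functional and basis set? A further single point returns a barrier of 39.6 kcal/mol above the separated molecules, in electronic energy at M06-2X/6-311+G(d,p)//B3LYP-D3(BJ)/def2-SVP in the gas phase. For the two sides it returns a reaction energy that comes to -51.3 kcal/mol between the separate, relaxed molecules of the two sides, in electronic energy at M06-2X/6-311+G(d,p)//B3LYP-D3(BJ)/def2-SVP in the gas phase. Against the geometry's own level once again, going from B3LYP-D3(BJ)/def2-SVP to M06-2X/6-311+G(d,p)//B3LYP-D3(BJ)/def2-SVP, in electronic energy in the gas phase, raises the barrier, counted from the separated molecules, by 3.4 kcal/mol.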